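`CS[C:3](=[S:5])[O:2][C@H:6](C(F)(F)F)[CH2:4]C#N`

In the reactant, C6 bears a trifluoromethyl group and one hydrogen and is joined through O2 to the thiocarbonyl carbon C3, which also carries a methylthio group and is double-bonded to S5; the neighbouring carbon C4 bears a cyano group and two hydrogens, one of them H4: `CS[C:3](=[S:5])[O:2][C@H:6](C(F)(F)F)[CH2:4]C#N>>CS[C:3]([SH:5])=[O:2].N#C/[CH:4]=[CH:6]/C(F)(F)F`. The step drawn here, read from left to right, is a Chugaev elimination. S5 takes H4 from C4: the H4-S5 bond forms and the H4-C4 bond breaks. The C6-O2 bond breaks in the same step, and the molecule separates into two products. At the saddle point the reacting atoms form a ring of six atoms. C4-C6 rises to a double bond, with the cyano group and the trifluoromethyl group trans across it and each of the two carbons now bearing one hydrogen. O2-C3 rises to a double bond and C3-S5 drops to a single bond, which gives C3 a carbonyl oxygen and a thiol sulfur beside its methylthio group. Geometries from B3LYP-D3(BJ)/def2-SVP; on them electronic energies in the gas phase, barriers from the reactant at its lowest located minimum. This step's barrier is 39.5 kcal/mol at B3LYP/def2-SVP and 40.3 kcal/mol at B3LYP-D3(BJ)/def2-SVP: it moves by +0.8 kcal/mol. The median move among 224 steps of its class computed alike is -0.3 kcal/mol; eight of ten of those steps lie between -1.8 kcal/mol and +1.3 kcal/mol: this step lies inside that span. Little comes from the class's median move, -0.3 kcal/mol, so look to the allowance; the class's median added to the barrier at B3LYP/def2-SVP estimates the barrier at B3LYP-D3(BJ)/def2-SVP for a next step computed alike, 1.6 kcal/mol being the allowance: of the steps counted, eight of ten or more bear that out. Taken as it is, this step's barrier at B3LYP/def2-SVP misses the one at B3LYP-D3(BJ)/def2-SVP by 0.8 kcal/mol; the sum with the median, 39.2 kcal/mol, is 1.1 kcal/mol off, within the allowance; here the barrier at B3LYP/def2-SVP taken as it is lies nearer than the sum. This step is itself among the 224 steps counted.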